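Look at what sits on the reacting atoms in `Fc1ccc([N:7]=[N+:8]=[N-:1])cc1.C[C:2]#[C:3]C=O>>C[c:2]1[n:1][n:8][n:7](-c2ccc(F)cc2)[c:3]1C=O`: N7 carries a para-fluorophenyl ring, C2 carries a methyl group and C3 carries a formyl group. The step drawn here, read from left to right, is a 1,3-dipolar cycloaddition of an azide to an alkyne.

What do you have on the left? Two molecules. One is the aryl azide, a chain of three nitrogens: N7 is bonded to the ring, N8 stands in the middle with a formal positive charge, and N1 stands at the end with a formal negative charge. N7 and N8 share a double bond, and so do N8 and N1. The other molecule is a small alkyne with a chain of four carbons, in which C2 and C3 are the two ends of the triple bond and C3 is bonded directly to the aldehyde carbon.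

And on the right? You have one neutral molecule, a triazole, whose ring has five atoms, three of them nitrogen and two of them carbon.

The two ends of the alkyne differ, and the two ends of the azide differ as well, so the drawing picks one of two pairings. Which bonds are new? N7-C3 forms, joining the aryl-bearing nitrogen to the formyl-bearing carbon, and N1-C2 forms, joining the end nitrogen to the methyl-bearing carbon. Which are gone? No bond is drawn as broken outright. The triple bond of the alkyne has no counterpart on the right: C3-C2 is a ring bond there, and so is N8-N1. The formal charges on N8 and N1 are absent from the product.

The comparison is of electronic energies in the gas phase; one set of geometries, optimised at B3LYP-D3(BJ)/def2-SVP, serves both levels; reaction energies are differences between the separate, relaxed molecules of the two sides. This step's reaction energy is -71.7 kcal/mol at B3LYP-D3(BJ)/def2-SVP and -64.1 kcal/mol at B3LYP-D3(BJ)/def2-TZVP: the reaction energy shifts by +7.6 kcal/mol. In this class, with 427 steps counted, the shift has a median of +8.2 kcal/mol, eight of ten from +7.1 kcal/mol to +9.3 kcal/mol; among those counted, this step lies inside that span. On a further step of the class, the reaction energy at B3LYP-D3(BJ)/def2-TZVP is estimated as the one at B3LYP-D3(BJ)/def2-SVP plus 8.2 kcal/mol, give or take 1.1 kcal/mol, as far as that span reaches from the median; that margin is on the change of level alone. Worked on this step, -71.7 kcal/mol plus 8.2 kcal/mol makes -63.5 kcal/mol; at B3LYP-D3(BJ)/def2-TZVP the calculation gives -64.1 kcal/mol, 0.6 kcal/mol away, inside the margin.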